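I read the drawing before anything else: `O=C(C(F)(F)F)[C:7]#[N+:2][S-:9].C[C:6](c1c(F)c(F)c(F)c(F)c1F)=[O:3]>>C[C@@:6]1(c2c(F)c(F)c(F)c(F)c2F)[C:7](C(=O)C(F)(F)F)=[N:2][S:9][O:3]1`. C7 carries a carbonyl group, and that carbonyl carbon bears a trifluoromethyl group. C7 is triple-bonded to N2. N2 has the formal positive charge and is joined to S9, which has the formal negative charge. In the other partner, C6 carries a methyl group and a pentafluorophenyl ring, and it is double-bonded to O3.

Now the bonds. C7-C6 forms. S9-O3 forms. C6-O3 drops to a single bond. C7-N2 is triple on the left of the arrow and double on the right. The product holds a five-membered ring.

As drawn, from left to right, this step is a 1,3-dipolar cycloaddition of a nitrile sulfide to a carbonyl group. This way round is one of two ways in which these two partners could add; calculation alone does not settle which way such partners take in an experiment.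

My questions are plain. How high is the saddle point? Which number do I call its barrier? Does that number stay put when I change the level or the surroundings? Where does the step end in energy?

I need an energy now. Unless something else is named, barriers are counted from the separated molecules and given in electronic energy, in the gas phase, at ωB97M-V/def2-TZVP//B3LYP-D3(BJ)/def2-SVP. The calculation puts the climb at a 14.6 kcal/mol barrier at ωB97M-V/def2-TZVP//B3LYP-D3(BJ)/def2-SVP in the gas phase, in electronic energy, above the separated molecules.

Now I keep the geometries and change the level. Side by side, the barrier in electronic energy above the separated molecules in the gas phase, always with the saddle point and the minima on both sides as optimised at B3LYP-D3(BJ)/def2-SVP, comes to 12.0 kcal/mol at B3LYP-D3(BJ)/def2-SVP, 10.7 kcal/mol at PBE0-D3(BJ)/def2-SVP, 17.1 kcal/mol at ωB97X-D/6-311+G(d,p) and 14.6 kcal/mol at ωB97M-V/def2-TZVP. I take the shifts one at a time, starting from the level that made the geometries. Set against B3LYP-D3(BJ)/def2-SVP, PBE0-D3(BJ)/def2-SVP//B3LYP-D3(BJ)/def2-SVP lowers the barrier, counted from the separated molecules, by 1.3 kcal/mol; both barriers are in electronic energy in the gas phase. Next, set against B3LYP-D3(BJ)/def2-SVP, ωB97X-D/6-311+G(d,p)//B3LYP-D3(BJ)/def2-SVP raises the barrier, counted from the separated molecules, by 5.1 kcal/mol; both barriers are in electronic energy in the gas phase.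

Last I change the surroundings of the molecules. I begin with one solvent and its two models. The barrier, counted from the separated molecules, rises by 2.3 kcal/mol on the way from the gas phase into a conductor-like polarizable continuum model of acetonitrile, at B3LYP-D3(BJ)/def2-SVP, in electronic energy. Next, the barrier, counted from the separated molecules, rises by 3.6 kcal/mol on the way from the gas phase into the SMD (solvation model based on density) continuum model of acetonitrile, at B3LYP-D3(BJ)/def2-SVP, in electronic energy. Then I move to the second solvent. The barrier, counted from the separated molecules, rises by 1.3 kcal/mol on the way from the gas phase into a conductor-like polarizable continuum model of toluene, at B3LYP-D3(BJ)/def2-SVP, in electronic energy. Its other model comes next, and the barrier, counted from the separated molecules, rises by 3.0 kcal/mol on the way from the gas phase into the SMD (solvation model based on density) continuum model of toluene, at B3LYP-D3(BJ)/def2-SVP, in electronic energy.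

That leaves the end of the step. I note a -7.3 kcal/mol reaction energy at B3LYP-D3(BJ)/def2-SVP in the gas phase, in electronic energy, between the minima at the two ends of the path. I close on a -24.7 kcal/mol reaction energy at ωB97M-V/def2-TZVP//B3LYP-D3(BJ)/def2-SVP in the gas phase, in electronic energy, between the minima at the two ends of the path.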